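Let us start with what the drawings alone tell you. The first partner is `C=CC[N+:3](=[CH2:1])[O-:9]`: N3 carries a formal positive charge, O9 a formal negative one, and C1 is a terminal methylene end joined to N3 by a double bond. N3 also bears an allyl group, whose own double bond takes no part in this step. The second partner is `FC(F)(F)[CH:6]=[CH2:7]`, an alkene in which C6 carries the trifluoromethyl group and C7 is an unsubstituted methylene end.

Now look at the product, `C=CC[N:3]1[CH2:1][CH2:7][C@H:6](C(F)(F)F)[O:9]1`. What has been made? C1-C7 forms and O9-C6 forms, so a ring closes, and as drawn it has five members. The oxygen ends up on the carbon that bears the trifluoromethyl group, and the two methylene ends are joined to each other. As drawn, C1-N3 drops to a single bond, and C7-C6 drops to a single bond too. The formal charges on nitrogen and oxygen are gone in the product. At the transition state the reacting atoms form a ring of five atoms, and the arrangement is exo.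

That leaves you with questions the drawings cannot answer. How high is the climb? Where on the path does the transition state lie? How long are the two new bonds there, and how long are they further on? Does anything stop the path between reactants and product?

Before any number, two conventions. For the energies: unless something else is named, an energy here is an electronic energy at B3LYP-D3(BJ)/def2-SVP in the gas phase, and a barrier is counted from the complex of the two partners. For the bonds: the bond orders are of Wiberg's kind, in the IAO basis.

Take the last question at once, as it decides how you read the rest: the path runs in one stage. There is one saddle point to find, then.

Go to the top of the path and look at the two gaps, methylene end to methylene end and oxygen to the substituted carbon. 44% into the stretch of the path in which the bonds change, the electronic energy at B3LYP-D3(BJ)/def2-SVP in the gas phase stands at 8.5 kcal/mol above the complex of the two partners; C1-C7 is 2.14 Å long (bond order 0.41), O9-C6 is 2.16 Å long (0.32). How is that position to be classed? According to the calculation, judged by how far the bond changes have come, the transition state is early.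

Each new bond also has a mark of its own on the path. In the computed bond orders, C1-C7 reaches half of its change at 50% of the stretch of the path in which the bonds change, and O9-C6 reaches half of its change at 59% of that stretch.

What is there to look at next? Move on past the top toward the product end and put the same two gaps and the energy beside each other once again. 74% into the stretch of the path in which the bonds change, the electronic energy at B3LYP-D3(BJ)/def2-SVP in the gas phase stands at 3.7 kcal/mol below the complex of the two partners; C1-C7 is 1.73 Å long (bond order 0.84), O9-C6 is 1.91 Å long (0.64).

That leaves the height of the climb itself. The path's own level yields a barrier in electronic energy above the complex of the two partners at B3LYP-D3(BJ)/def2-SVP in the gas phase that comes to 8.5 kcal/mol. A second energy evaluation on the same geometries returns a barrier in electronic energy above the complex of the two partners at ωB97M-V/def2-TZVP//B3LYP-D3(BJ)/def2-SVP in the gas phase that comes to 11.5 kcal/mol.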